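As drawn, the carbodiimide `C[N:5]=[C:7]=NC1CCCC1` has a methyl group on N5 and a cyclopentyl group on its other nitrogen, with C7 as the carbon between those two nitrogens. In the carboxylic acid `C[C:1](=[O:9])[OH:6]`, a methyl group sits on the carbonyl carbon C1, O9 is the carbonyl oxygen, and O6 is the hydroxyl oxygen that carries H6. With the reacting atoms labelled, the step is drawn as `C[N:5]=[C:7]=NC1CCCC1.C[C:1](=[O:9])[OH:6]>>C[NH:5]/[C:7](=N/C1CCCC1)[O:9][C:1](C)=[O:6]`. The step drawn here, read from left to right, is an addition of a carboxylic acid to a carbodiimide over a ring of six, giving the O-acylisourea. The left side holds two molecules and the right side one, the product `C[NH:5]/[C:7](=N/C1CCCC1)[O:9][C:1](C)=[O:6]`. Two bonds are new on the product side. C7-O9 joins the carbonyl oxygen of the acid to the carbodiimide carbon, and N5-H6 places the hydrogen of the acid on the nitrogen that bears the methyl group. One bond is gone: O6-H6, the bond of the hydroxyl group. Between C1 and its two oxygens the drawing exchanges the bond types: O9-C1 drops to a single bond and C1-O6 rises to a double bond. In the product the acetyl group is attached to C7 through O9, and O6 is its carbonyl oxygen. N5-C7 drops to a single bond, which leaves the nitrogen bearing the cyclopentyl group as the one doubly bonded to C7. Energies, geometries and harmonic frequencies alike come from B3LYP-D3(BJ)/def2-SVP, gas phase; throughout this class two molecules become one; for both reaction energies the reactant side's energy is taken off the product side's: a difference between the separate, relaxed molecules of the two sides; 298.15 K, every species an ideal gas at 1 atm. In electronic energy the reaction energy is -20.4 kcal/mol, in free energy -5.8 kcal/mol: this step's correction comes to +14.6 kcal/mol. By itself the entropy term is +12.7 kcal/mol: of two molecules' translation and rotation only one molecule's is left in the product; beside the entropy term stands +1.9 kcal/mol of zero-point energy and thermal enthalpy. For the 22,021 computed steps of whatever class in which two molecules become one, the largest with 28 non-hydrogen atoms, the correction has a median of +18.1 kcal/mol, and four in five lie between +16.1 kcal/mol and +19.7 kcal/mol; for a similar step of a class not counted here: add 18.1 kcal/mol to its electronic reaction energy; margin 2.0 kcal/mol. That count is mostly of cycloadditions, though, and a whole class of any kind can lie outside its margin, often at about 15 kcal/mol. Among 49 counted steps of this class the median correction is +15.1 kcal/mol; +14.5 kcal/mol to +16.5 kcal/mol holds four in five; the step told here stands inside that range. Knowing the class sharpens the estimate: add 15.1 kcal/mol to the electronic reaction energy of a further step to reach the one in free energy, margin 1.4 kcal/mol, as far as that range reaches from the median; such a margin covers the correction alone and says nothing of how accurate either reaction energy is. The coarser rule, worked on this step, gives -2.3 kcal/mol where the calculation has -5.8 kcal/mol: 3.5 kcal/mol apart, outside the coarser rule's margin of 2.0 kcal/mol. Worked with the class's median, -20.4 kcal/mol plus 15.1 kcal/mol comes to -5.3 kcal/mol, 0.5 kcal/mol from the computed -5.8 kcal/mol, inside the class's margin of 1.4 kcal/mol; of the two the class's rule lands nearer.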